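What happens when the diazoketone `C[C@@H:8]([C:2](=O)[CH:4]=[N+:1]=[N-:9])C(C)(C)C` loses dinitrogen to give the ketene `C[C@@H](C=C=O)C(C)(C)C`, how high is the barrier, and what does the transition state look like?

At first sight the forecaster thought of a Wolff rearrangement, expecting C8 to migrate from C2 to C4 as dinitrogen departs, all in a single motion. As drawn, C2 is the carbonyl carbon and is joined to both C8 and C4. C4 carries the diazo unit, and C8 carries a methyl group and a tert-butyl group. C8-C4 forms, while C8-C2 and C4-N1 break.

The forecaster argued that a secondary carbon such as C8 should migrate reasonably well. It assumed that the lowest minimum would reach the arrangement needed for the shift at no large penalty. The forecaster reasoned from these points to a single figure for the barrier, one that heating should overcome. The forecaster expected departure of dinitrogen to lead the motion, with the C4-N1 bond well on its way to breaking at the transition state. The migrating carbon should lag behind that departure. The C8-C2 bond should be stretched only modestly from a normal single bond, and the forming C8-C4 bond should still be long. The forecaster pictured C8 bridging C2 and C4 unsymmetrically. It concluded that this unevenness would place the transition state early, nearer a loosened diazoketone than the ketene.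

Turning to the calculation, the energies come before the geometry. The level is ωB97X-D/def2-TZVP//B3LYP-D3(BJ)/def2-SVP in the gas phase and the energies are given in free energy (harmonic, 1 atm), unless something else is named; a barrier is counted from the reactant at its lowest located minimum. Over the whole step the calculation finds a reaction energy of -43.5 kcal/mol in free energy (harmonic, 1 atm) between the separate, relaxed molecules of the two sides at ωB97X-D/def2-TZVP//B3LYP-D3(BJ)/def2-SVP in the gas phase. The climb to the transition state comes out as a barrier of 33.2 kcal/mol in free energy (harmonic, 1 atm) above the reactant at its lowest located minimum at ωB97X-D/def2-TZVP//B3LYP-D3(BJ)/def2-SVP in the gas phase. The blind forecast of 28.0 kcal/mol for the barrier in free energy (harmonic, 1 atm) above the reactant at its lowest located minimum at ωB97X-D/def2-TZVP//B3LYP-D3(BJ)/def2-SVP in the gas phase lies 5.2 kcal/mol under the calculated value.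

The geometry begins with the bond that C8 gives up. The path opens with C8-C2 at 1.53 Å at the reactant end of the path and reaches C8-C2 at 1.59 Å at the transition state. The forecast of 1.60 Å for C8-C2 is 0.01 Å longer than the calculated value and counts as a hit.

The bond that C8 makes comes next. The optimised structure at the product end of the path has C8-C4 at 1.52 Å at the product end of the path, and the saddle point has C8-C4 at 2.23 Å at the transition state. The forecast of 2.25 Å for C8-C4 is 0.02 Å longer than the calculated value and counts as a hit.

For the bond to the departing nitrogen, the path opens with C4-N1 at 1.31 Å at the reactant end of the path and reaches C4-N1 at 2.17 Å at the transition state.

Bond orders and charges complete the description. The bond orders are of Wiberg's kind, in the IAO basis and the charges are IAO charges, at B3LYP-D3(BJ)/def2-SVP. The three bonds that form or break carry a C8-C4 bond order of 0.16 at the transition state, a C8-C2 bond order of 0.81 and a C4-N1 bond order of 0.23. The two bonds that change their order carry a C2-C4 bond order of 1.35 and an N1-N9 bond order of 2.95. On the nitrogen attached to C4, the calculation places 0.26 e on N1 at the reactant end of the path and 0.05 e on N1 at the transition state. On C4 itself it places -0.29 e on C4 at the reactant end of the path and -0.23 e on C4 at the transition state.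

C4-N1 has made 83% of its change in bond order, and C8-C4 has made 16% of its change in bond order. C8-C2 has made 15% of its change in bond order. On average the three forming and breaking bonds stand at 38% of their change in bond order, and the step has a synchronicity of 0.41 at the transition state. Along the path the bonds change in one stage. Along the path C4-N1 changes before C8-C4, and along the path C4-N1 changes before C8-C2.

As for the place of the saddle point on the path, the blind forecast that the transition state would be early holds: the transition state is early.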